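How high is the barrier for `CC(C)CC[c:9]1[n:7][n:4][n:1](C)[n:3]1>>CC(C)CC[C:9]#[N+:3][N-:1]C.[N:7]#[N:4]`, and how much does that number depend on the level of theory?

Let us begin with the bonds. Two bonds have to break, C9-N7 and N1-N4. No bond has to form between atoms that were apart. The reactant `CC(C)CC[c:9]1[n:7][n:4][n:1](C)[n:3]1` is a five-membered ring of one carbon and four nitrogens, with the branched alkyl chain on C9 and the methyl group on N1. Cutting the two bonds frees N4 and N7 as one pair, and that pair leaves as dinitrogen, `[N:7]#[N:4]`. What remains is the open chain of C9, N3 and N1, `C[N-:1][N+:3]#[C:9]CCC(C)C`, which still carries both of its groups. The drawing of that product puts a formal positive charge on N3 and a formal negative charge on N1. C9-N3 is drawn there as a triple bond, and N4-N7 is drawn as the triple bond of dinitrogen.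

The step drawn here, read from left to right, is a loss of dinitrogen from a 2-substituted tetrazole to a nitrile imine.

Now to your question. What does it cost to pass from the reactant over the saddle point to the two products? And is that cost a single number, or does it depend on the level we use?

The saddle point and the minima on both sides were optimised at B3LYP-D3(BJ)/def2-SVP, and every other level in this answer is a single point on those geometries. Unless the sentence names something else, read every energy as electronic energy at B3LYP-D3(BJ)/def2-SVP in the gas phase and every barrier as measured from the reactant at its lowest located minimum. For the geometry's own level, the calculation finds a 43.9 kcal/mol barrier in electronic energy above the reactant at its lowest located minimum at B3LYP-D3(BJ)/def2-SVP in the gas phase.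

Now keep those geometries and replace only the way the energy is evaluated. We take one functional after another, and one basis set after the other within each. The opening single point yields a 51.8 kcal/mol barrier in electronic energy above the reactant at its lowest located minimum at M06-2X/6-31G(d)//B3LYP-D3(BJ)/def2-SVP in the gas phase. Its companion with the other basis set yields a 49.6 kcal/mol barrier in electronic energy above the reactant at its lowest located minimum at M06-2X/6-311+G(d,p)//B3LYP-D3(BJ)/def2-SVP in the gas phase. The next functional, again with two basis sets, brings a 52.7 kcal/mol barrier in electronic energy above the reactant at its lowest located minimum at PBE0-D3(BJ)/def2-SVP//B3LYP-D3(BJ)/def2-SVP in the gas phase. Its second basis set brings a 50.1 kcal/mol barrier in electronic energy above the reactant at its lowest located minimum at PBE0-D3(BJ)/def2-TZVP//B3LYP-D3(BJ)/def2-SVP in the gas phase. The remaining level comes to a 50.8 kcal/mol barrier in electronic energy above the reactant at its lowest located minimum at ωB97X-D/6-311+G(d,p)//B3LYP-D3(BJ)/def2-SVP in the gas phase.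

What about the far end of the path, the two separated products? The geometry's own level has a reaction energy of 27.8 kcal/mol in electronic energy between the separate, relaxed molecules of the two sides at B3LYP-D3(BJ)/def2-SVP in the gas phase. The same order of single points opens with a reaction energy of 31.7 kcal/mol in electronic energy between the separate, relaxed molecules of the two sides at M06-2X/6-31G(d)//B3LYP-D3(BJ)/def2-SVP in the gas phase, and its companion has a reaction energy of 26.4 kcal/mol in electronic energy between the separate, relaxed molecules of the two sides at M06-2X/6-311+G(d,p)//B3LYP-D3(BJ)/def2-SVP in the gas phase. The next pair consists of a reaction energy of 38.2 kcal/mol in electronic energy between the separate, relaxed molecules of the two sides at PBE0-D3(BJ)/def2-SVP//B3LYP-D3(BJ)/def2-SVP in the gas phase and a reaction energy of 32.8 kcal/mol in electronic energy between the separate, relaxed molecules of the two sides at PBE0-D3(BJ)/def2-TZVP//B3LYP-D3(BJ)/def2-SVP in the gas phase. The remaining level closes the list with a reaction energy of 29.5 kcal/mol in electronic energy between the separate, relaxed molecules of the two sides at ωB97X-D/6-311+G(d,p)//B3LYP-D3(BJ)/def2-SVP in the gas phase.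

So how far does each barrier stand from the one at the geometry's own level? Go through the levels once more in the same order. For the opening single point, from B3LYP-D3(BJ)/def2-SVP to M06-2X/6-31G(d)//B3LYP-D3(BJ)/def2-SVP the barrier, counted from the reactant at its lowest located minimum, rises by 7.9 kcal/mol; both barriers are in electronic energy in the gas phase. With the other basis set of that pair, from B3LYP-D3(BJ)/def2-SVP to M06-2X/6-311+G(d,p)//B3LYP-D3(BJ)/def2-SVP the barrier, counted from the reactant at its lowest located minimum, rises by 5.7 kcal/mol; both barriers are in electronic energy in the gas phase. Turning to the next functional, from B3LYP-D3(BJ)/def2-SVP to PBE0-D3(BJ)/def2-SVP//B3LYP-D3(BJ)/def2-SVP the barrier, counted from the reactant at its lowest located minimum, rises by 8.8 kcal/mol; both barriers are in electronic energy in the gas phase. With its second basis set, from B3LYP-D3(BJ)/def2-SVP to PBE0-D3(BJ)/def2-TZVP//B3LYP-D3(BJ)/def2-SVP the barrier, counted from the reactant at its lowest located minimum, rises by 6.2 kcal/mol; both barriers are in electronic energy in the gas phase. And for the remaining level, from B3LYP-D3(BJ)/def2-SVP to ωB97X-D/6-311+G(d,p)//B3LYP-D3(BJ)/def2-SVP the barrier, counted from the reactant at its lowest located minimum, rises by 6.9 kcal/mol; both barriers are in electronic energy in the gas phase.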